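I start with the drawing: `C/[N+:1]([CH2-:9])=[CH:2]/[C:3](C)=O.C[Se][CH:6]=[CH2:8]>>C[Se][C@H:6]1[C@@H:2]([C:3](C)=O)[N:1](C)[CH2:9][CH2:8]1`. The dipole `[CH2-:9]/[N+:1](C)=[CH:2]\[C:3](C)=O` has a formal negative charge on the methylene end C9 and a formal positive charge on N1. Its other end, C2, bears the acetyl group, and the acetyl carbon C3 is bonded directly to C2. The alkene `[CH2:8]=[CH:6][Se]C` has its methylseleno group on C6, and C8 is its bare end. Two bonds form, C2-C6 and C9-C8. C2, N1, C9, C8 and C6 then make a ring of five atoms. The second member uses `[CH2-:9]/[N+:1](C)=[CH:2]\C` with the same alkene. A methyl group stands on C2 in place of the acetyl group. I commit to this much: the one change sits on an atom that gains a bond.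

The forecaster reasoned that selenium would push density onto C8 and make the alkene a nucleophile. It reasoned that the acetyl carbonyl would lower the empty orbital of the dipole and absorb the charge flowing from C8. The forecaster judged that the methyl dipole would have nothing to pull that charge away. Some delocalization lost at C2 should blunt that benefit. The forecaster expected the acetyl member to have the lower barrier, and it guessed a definite gap between the two.

Now the energies. Unless the sentence names something else, read every energy as electronic energy at ωB97M-V/def2-TZVP on geometries from B3LYP-D3(BJ)/def2-SVP in the gas phase and every barrier as measured from the separated molecules. The members are compared by their exo transition states, and the endo ones are left out. On the order of the two members, the blind forecast that the acetyl member would have the lower barrier does not hold: the barrier in electronic energy above the separated molecules at ωB97M-V/def2-TZVP//B3LYP-D3(BJ)/def2-SVP in the gas phase for the acetyl member, 5.4 kcal/mol, is higher than that for the methyl member, 0.4 kcal/mol. The blind forecast of 2.0 kcal/mol for the gap by which the acetyl member would lie below the other, both barriers taken in electronic energy above the separated molecules at ωB97M-V/def2-TZVP//B3LYP-D3(BJ)/def2-SVP in the gas phase, came out 7.0 kcal/mol too large. I write the result down from the other side: the barrier in electronic energy above the separated molecules at ωB97M-V/def2-TZVP//B3LYP-D3(BJ)/def2-SVP in the gas phase of the methyl member lies 5.0 kcal/mol below that of the acetyl member.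

Next I go to the transition states. The bond orders are of Wiberg's kind, in the IAO basis, at B3LYP-D3(BJ)/def2-SVP. The varied group stands on C2. I take C2-C6 now. C2-C6 at the transition state of the acetyl member, 2.86 Å, is longer than that bond at the transition state of the methyl member, 2.60 Å. The share of its change in bond order that C2-C6 has made at the transition state of the methyl member, 23%, is larger than that at the transition state of the acetyl member, 17%.

Now C9-C8, at the other end of the dipole. C9-C8 at the transition state of the acetyl member, 2.08 Å, is shorter than that bond at the transition state of the methyl member, 2.41 Å. The share of its change in bond order that C9-C8 has made at the transition state of the methyl member, 29%, is smaller than that at the transition state of the acetyl member, 44%.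

I look inside each member next. At the transition state of the acetyl member, C9-C8 is further along than C2-C6. For the methyl member I have the two distances. C9-C8 at the transition state of the methyl member, 2.41 Å, is shorter than C2-C6, 2.60 Å. And the position on the path? The transition state is early in both members.

Where does the step end? The reaction energy in electronic energy between the separate, relaxed molecules of the two sides at ωB97M-V/def2-TZVP//B3LYP-D3(BJ)/def2-SVP in the gas phase for the methyl member, -70.5 kcal/mol, is lower than that for the acetyl member, -56.4 kcal/mol.

I have a second pair of barriers to set down. The barrier in electronic energy above the separated molecules at B3LYP-D3(BJ)/def2-SVP in the gas phase for the methyl member, -2.4 kcal/mol, is lower than that for the acetyl member, -1.2 kcal/mol.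

Does the C2-C6 distance go along with the barrier here?

In this pair the lower barrier in electronic energy above the separated molecules at ωB97M-V/def2-TZVP//B3LYP-D3(BJ)/def2-SVP in the gas phase goes with the shorter C2-C6 distance at the transition state.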